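Groups on the reacting atoms come straight off the drawing: `O=S(=O)(c1ccccc1)[N:9]=[N+:2]=[N-:5].C[C:4]([N+](=O)[O-])=[CH2:8]>>C[C@:4]1([N+](=O)[O-])[N:5]=[N:2][N:9](S(=O)(=O)c2ccccc2)[CH2:8]1`. The azide `[N-:5]=[N+:2]=[N:9]S(=O)(=O)c1ccccc1` is benzenesulfonyl azide. Its three nitrogens run N9, N2, N5, with the benzenesulfonyl group on N9, and N5 is the open end of the chain. As drawn, N9 is doubly bonded to N2 and N2 doubly bonded to N5; N2 carries the formal positive charge and N5 the formal negative one. In the alkene `[CH2:8]=[C:4](C)[N+](=O)[O-]` the double bond joins C4 and C8. C4 carries a nitro group and a methyl group, and C8 is a bare methylene end.

As drawn, from left to right, this step is a 1,3-dipolar cycloaddition of an azide to an alkene.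

The product `C[C@@:4]1([N+](=O)[O-])[CH2:8][N:9](S(=O)(=O)c2ccccc2)[N:2]=[N:5]1` is one molecule, with a five-membered ring of three nitrogens and two carbons. Two new bonds close that ring. N9-C8 forms, which puts the sulfonyl-bearing nitrogen on the methylene carbon. N5-C4 forms, which puts the open end of the azide on the carbon with the nitro group. N9-N2 drops to a single bond, and C8-C4 drops to a single bond as well. The formal charges on N2 and N5 are gone in the drawing of the product. C4 is now a stereocentre, drawn with one definite configuration. Nothing leaves: every atom of the azide and the alkene ends up in the product, and no hydrogen moves.

A reaction energy here is the product side's energy less the reactant side's, taken between the separate, relaxed molecules of the two sides; in this class two molecules become one; energies, geometries and harmonic frequencies alike come from B3LYP-D3(BJ)/def2-SVP, gas phase; free energies are for ideal gases at 298.15 K, each species at 1 atm. This step has an electronic reaction energy of -25.6 kcal/mol; in free energy it stands at -8.0 kcal/mol: a correction of +17.6 kcal/mol. Two molecules end as one, so free motion has turned into vibration: the entropy term alone comes to +14.9 kcal/mol; the remaining +2.7 kcal/mol of the correction comes from zero-point energy and thermal enthalpy. Over 22,021 computed steps of every class in which two molecules become one (up to 28 non-hydrogen atoms), around a median of +18.1 kcal/mol, four in five of the corrections lie from +16.1 kcal/mol to +19.7 kcal/mol; for a step whose class is not counted, that gives: electronic reaction energy plus 18.1 kcal/mol, margin 2.0 kcal/mol. That count is mostly of cycloadditions, though, and a whole class of any kind can lie outside its margin, often at about 15 kcal/mol. Narrowed to this class (636 counted steps) the median correction is +17.5 kcal/mol and four in five fall between +16.6 kcal/mol and +18.5 kcal/mol; this step's own correction lies inside that range. The finer rule puts the reaction energy in free energy of a further step of the class at its electronic reaction energy plus 17.5 kcal/mol, margin 1.0 kcal/mol, that range's farthest reach from its median; the margins told here describe the correction's spread, not the reaction energy's accuracy. For this step the coarser estimate is -7.5 kcal/mol, the computed value -8.0 kcal/mol: 0.5 kcal/mol away, inside the coarser rule's margin of 2.0 kcal/mol. With the class known, -25.6 kcal/mol plus 17.5 kcal/mol comes to -8.1 kcal/mol, which leaves 0.1 kcal/mol to the computed -8.0 kcal/mol, inside the class's margin of 1.0 kcal/mol; on this step the class's rule is the closer of the two.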